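Student: Looking only at `C#[C:8][C@H:2](O)[CH2:5][C:1](C)=O` and at what it breaks into, how high a barrier and what kind of saddle point should I picture?

Tutor: Let me take you through what a forecaster made of this from the structures alone, and afterwards set the computed values beside it. The forecaster thought at once of a four-centre exchange among closed-shell carbon atoms. It reasoned that an arrangement of this kind is electronically unfavourable, so the barrier should be very high. The forecaster then looked for groups that could help. It argued that the alkynyl carbon C8 should be a good migrating group, because it could bridge with its pi system and carry anionic character. It judged that the carbonyl carbon C1 should accept C8 readily. It thought that the hydroxyl group on C2 would steady the positive character left where C8 departs. With these aids the forecaster expected a barrier toward the low side of the range it had in mind for such rearrangements. For the geometry, the forecaster pictured the acyl fragment as substantially detached from C5, so C5-C1 should be strongly stretched. It expected C8 to sit between C2 and C1, with the new C1-C8 contact still long. The forecaster assumed an energy cost for the step and advanced bond breaking, and it concluded that the transition state would be late.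

Now the structures themselves. In the reactant, C8 is bonded to C2, which bears the hydroxyl group; C2 is bonded to the methylene carbon C5, and C5 to the carbonyl carbon C1. The products are `O[CH:2]=[CH2:5]` and `C#[C:8][C:1](C)=O`. Between the two sides C1-C8 forms, C2-C8 breaks, C5-C1 breaks, and C2-C5 rises to a double bond. The reacting atoms C1, C5, C2 and C8 make a ring of four atoms at the transition state.

The energies are electronic energies at B3LYP-D3/TZVP in the gas phase, each side as the set optimised it, each molecule on its own: the energies and the saddle point come from the RGD1 data set, which assigned the saddle point to this reaction with a trained classifier and reports no path followed from it at a DFT level. Ours are the bond orders (Wiberg, IAO basis) and the IAO charges, at B3LYP-D3(BJ)/def2-SVP on the set's geometries.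

Take the new bond to begin with. The optimised saddle point has a C1-C8 distance of 1.70 Å at the transition state, and the forecast of 2.00 Å for C1-C8 was 0.30 Å too long. The bond between the acyl carbon and the methylene carbon comes next: the same geometry shows a C5-C1 distance of 1.65 Å. On that length, the forecast of 2.20 Å for C5-C1 was 0.55 Å too long. The third distance belongs to the bond that the alkynyl carbon gives up, and C5-C1 at the transition state, 1.65 Å, is shorter than C2-C8, 2.13 Å.

How far has each bond changed at this one geometry? The bond orders answer that: C1-C8 has made 66% of its change in bond order at the transition state, and C2-C8 has made 73% of its change in bond order. For the acyl bond, C5-C1 has made 22% of its change in bond order. The bond that becomes the double bond of the enol has a C2-C5 bond order of 1.12. Averaging, the three forming and breaking bonds have made 54% of their change in bond order on average. Regarding the position of the saddle point, the blind forecast that the transition state would be late does not hold: this is a central transition state.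

The energies remain. The two products lie at a reaction energy that comes to 24.1 kcal/mol. For the way back the data set has a reverse barrier above the separate products that comes to 52.4 kcal/mol. In the forward direction the calculation gives a barrier of 76.5 kcal/mol above the reactant; the blind forecast of 86.0 kcal/mol for the barrier was 9.5 kcal/mol too high.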